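`O=Cc1cccc([C:1]#[N+:3][S-:4])c1.C[CH:6]=[CH2:9]`

Notes to self, read the drawing slowly. C1 carries an aryl ring with a formyl group at the meta position, and a chain runs from C1 through N3 to S4. N3 bears the formal positive charge and S4 the formal negative one. On the other partner, C6 bears a methyl group and C9 is a plain methylene end. The reaction as drawn: `O=Cc1cccc([C:1]#[N+:3][S-:4])c1.C[CH:6]=[CH2:9]>>C[C@H:6]1[C:1](c2cccc(C=O)c2)=[N:3][S:4][CH2:9]1`. In the drawing, C1-C6 forms and S4-C9 forms. C6-C9 drops to a single bond, and C1-N3 is triple on the left and double on the right. The product holds a five-membered ring with one sulfur and one nitrogen in it.

The step drawn here, read from left to right, is a 1,3-dipolar cycloaddition of a nitrile sulfide to an alkene.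

What would one guess from the structures alone? The forecaster reasoned that the dipole was energy-rich and intrinsically reactive. It reasoned that the formyl-bearing aryl group would lower the dipole's frontier orbitals a little. The forecaster expected no penalty from the orientation drawn. It also expected an uneven approach to help, with the carbon-carbon bond leading. For the overall energy, the forecaster argued that two pi bonds would give way to two single bonds. It expected a high-energy dipole to end up as a stable ring, and it expected a strongly negative reaction energy.

Now to the calculation. For everything below, the level is ωB97M-V/def2-TZVP//B3LYP-D3(BJ)/def2-SVP in the gas phase and the energies are given in electronic energy, unless something else is named; a barrier is counted from the separated molecules. The calculation puts this step at a barrier of 9.9 kcal/mol in electronic energy above the separated molecules at ωB97M-V/def2-TZVP//B3LYP-D3(BJ)/def2-SVP in the gas phase. The blind forecast of 11.0 kcal/mol for the barrier in electronic energy above the separated molecules at ωB97M-V/def2-TZVP//B3LYP-D3(BJ)/def2-SVP in the gas phase lies 1.1 kcal/mol over the calculated value and counts as a hit.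

Next, the same geometries under other levels. The barrier in electronic energy above the separated molecules in the gas phase, always with the saddle point and the minima on both sides as optimised at B3LYP-D3(BJ)/def2-SVP, comes to 5.4 kcal/mol at B3LYP-D3(BJ)/def2-SVP, 5.3 kcal/mol at B3LYP-D3(BJ)/6-31G(d), 10.1 kcal/mol at M06-2X/6-311+G(d,p) and 9.9 kcal/mol at ωB97M-V/def2-TZVP. Each shift is worth writing down against the level of the geometries. In electronic energy in the gas phase, the change from B3LYP-D3(BJ)/def2-SVP to B3LYP-D3(BJ)/6-31G(d)//B3LYP-D3(BJ)/def2-SVP moves the barrier, counted from the separated molecules, by 0.1 kcal/mol, which counts as about the same. In electronic energy in the gas phase, the change from B3LYP-D3(BJ)/def2-SVP to M06-2X/6-311+G(d,p)//B3LYP-D3(BJ)/def2-SVP raises the barrier, counted from the separated molecules, by 4.7 kcal/mol.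

One more set of shifts comes last. Going from the gas phase to a conductor-like polarizable continuum model of acetonitrile at B3LYP-D3(BJ)/def2-SVP, in electronic energy, raises the barrier, counted from the separated molecules, by 2.4 kcal/mol. Going from the gas phase to the SMD (solvation model based on density) continuum model of acetonitrile at B3LYP-D3(BJ)/def2-SVP, in electronic energy, raises the barrier, counted from the separated molecules, by 2.8 kcal/mol. Then the second pair. Going from the gas phase to a conductor-like polarizable continuum model of toluene at B3LYP-D3(BJ)/def2-SVP, in electronic energy, raises the barrier, counted from the separated molecules, by 1.3 kcal/mol. Going from the gas phase to the SMD (solvation model based on density) continuum model of toluene at B3LYP-D3(BJ)/def2-SVP, in electronic energy, raises the barrier, counted from the separated molecules, by 2.2 kcal/mol.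

Where does the step lead? The path ends at a -48.5 kcal/mol reaction energy in electronic energy between the minima at the two ends of the path at ωB97M-V/def2-TZVP//B3LYP-D3(BJ)/def2-SVP in the gas phase. The geometry's own level has a -38.3 kcal/mol reaction energy in electronic energy between the minima at the two ends of the path at B3LYP-D3(BJ)/def2-SVP in the gas phase. The two sides show a -53.8 kcal/mol reaction energy in electronic energy between the separate, relaxed molecules of the two sides at ωB97M-V/def2-TZVP//B3LYP-D3(BJ)/def2-SVP in the gas phase. The blind forecast of -50.0 kcal/mol for the reaction energy in electronic energy between the separate, relaxed molecules of the two sides at ωB97M-V/def2-TZVP//B3LYP-D3(BJ)/def2-SVP in the gas phase lies 3.8 kcal/mol over the calculated value.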